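`CS[C:1](=[S:3])[O:4][CH2:8][CH2:9]CC#N>>CS[C:1]([SH:3])=[O:4].N#CC[CH:9]=[CH2:8]`

`CS[C:1](=[S:3])[O:4][CH2:8][CH2:9]c1ccco1>>CS[C:1]([SH:3])=[O:4].c1coc([CH:9]=[CH2:8])c1`

One class holds both reactions shown: taken from left to right as drawn, either one is a Chugaev elimination.

Both reactions share one core. On the left-hand side stands a single molecule in which C1 carries a methylsulfanyl group, a double bond to S3 and a single bond to O4; O4 is joined to the methylene carbon C8, and C8 to C9, which holds H9. On the right-hand side stand two molecules. One is common to both reactions: C1 there holds O4 by a double bond, and S3 carries the former H9. The other is an alkene built on C8 and C9. H9-S3 forms. C9-C8 rises to a double bond. O4-C1 rises to a double bond. C1-S3 drops to a single bond. H9-C9 breaks, and C8-O4 breaks. The one group changed is the substituent on C9. In the cyanomethyl member, C9 bears a cyanomethyl group, with a methylene carbon between C9 and the cyano group. In the 2-furyl member, C9 bears a 2-furyl group, a five-membered ring with one oxygen atom, bound through a ring carbon. In each member the group stands on C9 on both sides, directly on an atom whose bonds change: on the left on the carbon that holds H9, on the right on an alkene carbon.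

Neither kind of energy has structures of its own: structures and harmonic frequencies are those of B3LYP-D3(BJ)/def2-SVP; the level B3LYP-D3(BJ)/def2-SVP and the gas phase are common to the four reaction energies; a difference of 1.0 kcal/mol or less is too close to call; above that, the lower reaction energy is the more negative or less positive one; both reaction energies are defined alike: the difference between the separate, relaxed molecules of the two sides, with the left-hand side subtracted; in the zero-point-corrected energy each molecule's electronic energy is raised by the zero-point energy of its harmonic vibrations.

In electronic energy the reaction energy of the cyanomethyl member is 16.0 kcal/mol and that of the 2-furyl member 10.3 kcal/mol; the two differ by 5.7 kcal/mol, with the 2-furyl member the lower.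

For the reaction energy in the zero-point-corrected energy the calculation returns 10.6 kcal/mol for the cyanomethyl member and 5.4 kcal/mol for the 2-furyl member: a difference of 5.2 kcal/mol, and the 2-furyl member lies lower.

The 2-furyl member's reaction energy less the cyanomethyl member's equals the energy of an exchange on paper, in which the 2-furyl member's reaction runs forwards and the cyanomethyl member's backwards.

The step from electronic energy to the zero-point-corrected energy changes the reaction energy of the cyanomethyl member by -5.4 kcal/mol and that of the 2-furyl member by -4.9 kcal/mol; the difference reads -5.7 kcal/mol in electronic energy and -5.2 kcal/mol in the zero-point-corrected energy and so changes by 0.5 kcal/mol.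

The count for this class covers 124 pairs built from 141 reactions: this change of the kind of energy shifts a reaction energy by 5.1 kcal/mol and the difference within a pair by 0.2 kcal/mol, median sizes; in eight pairs out of ten the difference changes by at most 0.4 kcal/mol; of 96 pairs with a lower member in electronic energy, that member is still the lower in the zero-point-corrected energy in 94, the other one in none, and the call is too close in 2; this pair is one of the pairs counted for the class.

Given a further pair from this class, the difference in the zero-point-corrected energy can be put equal to the one in electronic energy, a rule that is off by 0.4 kcal/mol or less eight times out of ten; the lower member stays the lower in 94 of 96 pairs that can be ranked; one reaction energy alone shifts by 5.1 kcal/mol in the median, at least double the 0.2 kcal/mol of a difference; the counts compare one setting with the other and give no verdict on the harmonic treatment.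

In this pair the difference changes by 0.5 kcal/mol, outside the rule's 0.4 kcal/mol; and the 2-furyl member keeps the lower reaction energy from electronic energy to the zero-point-corrected energy.

How often such an estimate holds was counted on some computed cases of the class; for further cases it may hold less often.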